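`[H]/N=C(N)/[C:1](C)=[C:8](\[NH2:5])[CH3:9]`

Note to self, start from the drawing. C8 carries a methyl group, C9, and an amino group, N5, and is doubly bonded to C1, which carries another methyl group and an amidine group: `[H]/N=C(N)/[C:1](C)=[C:8](\[NH2:5])[CH3:9]>>[H]/N=C(\N)[C:1](C)([C-:8]=[NH2+:5])[CH3:9]`. The steps of one class all share one pattern of changing bonds between the same elements; in this step a carbon-carbon bond forms, a carbon-carbon bond breaks, a carbon-nitrogen single bond becomes a double bond and a carbon-carbon double bond becomes a single bond; the members are steps that start from one molecule, taken from a public data set and computed anew. The class takes in which changing bonds share an atom and leaves out all else in a structure; in size the members go up to 10 non-hydrogen atoms.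

The reactant is one neutral open-chain molecule, with the carbon-carbon double bond between C1 and C8 at its centre. Neither C1 nor C8 bears a hydrogen. The central carbon of the amidine group is bonded to C1, to a doubly bonded nitrogen with one hydrogen and to a singly bonded amino nitrogen. N5 has two hydrogens and is bonded to C8 alone. C9 has three hydrogens, and C9-C8 is its one bond to the rest of the molecule.

In this step C9 changes partner between the two ends of the double bond: C9-C8 breaks and C9-C1 forms. C1-C8 drops to a single bond, and C8-N5 rises to a double bond. At the saddle point C1, C8 and C9 form a ring of three atoms, and N5 lies outside it.

New in the product: C1 now bears four carbons, namely two methyl groups, the amidine carbon and C8. C8 has just two neighbours, C1 and N5, and a formal negative charge, while N5 has a formal positive charge.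

Measured from the minimum at the reactant end of the path, the two barriers share one level, B3LYP-D3(BJ)/def2-SVP, which also gave geometries and harmonic frequencies; the gas counts as ideal, 1 atm, 298.15 K; in this class one molecule passes through the saddle point. Zero-point energy, thermal enthalpy and entropy all change on the way up; the first two changes, and minus the temperature times the third, make the electronic barrier a free energy of activation. For this step the calculation gives 85.3 kcal/mol in electronic energy and 84.3 kcal/mol in free energy: its correction is -1.0 kcal/mol. 110 steps of the class are counted: their median correction is -1.6 kcal/mol, and four of five run from -2.5 kcal/mol to -0.8 kcal/mol; this step's correction lies inside that range. The rule to carry over: electronic barrier less 1.6 kcal/mol gives the barrier in free energy, within 0.9 kcal/mol for at least four in five counted steps. Here: 85.3 kcal/mol less 1.6 kcal/mol leaves 83.7 kcal/mol, against 84.3 kcal/mol computed: 0.6 kcal/mol apart, inside the margin.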